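How high is the barrier when one ring of this urea begins to move, and what shape does that ring pass through at the top? The case is `c1(-c2cc(ccc2)Cl)nc(on1)C1CN([C:5](=[O:6])[N:1]2[CH2:9][CH2:8][CH:7]([CH3:2])[CH2:3][CH2:4]2)C1`, a urea whose carbonyl carbon C5 carries the oxygen O6 and two ring nitrogens. What happens here is a piperidine ring passing out of its chair. The moving atoms run C8-C9-N1-C4-C3-C7, and the bond from C7 back to C8 completes the ring. N1 is the ring's only nitrogen and its link to the carbonyl, through the bond N1-C5. C7 stands across the ring from N1 and carries the methyl group C2, the only substituent on the ring carbons. C3, C4, C8 and C9 are plain methylene carbons between these two ends. On the far side of C5 lies an azetidine, bonded through its nitrogen; its opposite carbon holds an oxadiazole, which in turn holds a chlorophenyl group. All of that sits outside the moving atoms and hangs from N1 through C5. The origin of the structures and energies is a neural network potential, OrbMol v2. The drawing leaves several matters open. Does C2 point out along the ring's rim or up from its face at the start? Which form does the ring reach when it leaves the chair? Does the ring pucker deeper at the top? Does N1 stay pyramidal as the ring folds, and does the carbonyl turn about N1-C5? How far uphill does the step end, and how much of the climb remains for the return? C2 on C7 is axial in the starting chair, and the path starts from this chair, which need not be the lower one. From the chair the ring passes to a boat-like form. The potential stands in for ωB97M-V in def2-TZVPD. The ring's puckering amplitude reads 0.60 Å at the top, against 0.55 Å in the chair and 0.74 Å in the boat-like form. The angle sum at N1 is about 350° in the chair, 358° at the top and about 355° in the boat-like form. The twist about N1-C5 (zero when flat) measures about 15° at the top. The measure is gas-phase electronic energy, from the starting minimum, save where noted. The climb takes a 6.9 kcal/mol barrier in electronic energy and 7.2 kcal/mol as the free energy of activation at 298 K (Grimme's treatment of low modes). A single initial conformer lies behind the barrier. The end lies 4.1 kcal/mol above the start in electronic energy, and the free energy of the step at 298 K comes to 4.1 kcal/mol. The boat-like form holds the ring behind a barrier of 2.8 kcal/mol in electronic energy for the way back. The step stops short of the other chair, which was left out.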